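Let us start with what the drawing tells us. The furan `Cl[c:8]1o[cH:7][cH:1][cH:4]1` carries a chlorine on C8, right beside the ring oxygen, while C7, on the other side of that oxygen, bears only hydrogen. C4 and C1 are the two inner carbons of this five-membered ring. The alkene `CC(=O)/[CH:2]=[CH:3]/Cl` has an acetyl group on C2 and a chlorine on C3.

Now we go to the product, `CC(=O)[C@@H:2]1[C@:8]2(Cl)O[C@@H:7]([CH:1]=[CH:4]2)[C@H:3]1Cl`. C8-C2 forms and C7-C3 forms, so the carbon with the acetyl group ends up joined to the chlorinated furan carbon. C8-C4 drops to a single bond, C1-C7 drops to a single bond, and C2-C3 drops to a single bond. C4-C1 rises to a double bond. The oxygen stays as a bridge between C8 and C7.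

At the saddle point the reacting atoms form a ring of six atoms, and the approach we have located is exo, with the enone s-cis. Saddle point and minima were optimised at B3LYP-D3(BJ)/def2-SVP, and each further level is a single point on those structures.

What do we want to know? How high is the barrier at the level of the geometries, and what does each further level give for it? What does each give for the reaction energy? And how big is each shift against the starting level?

One convention before any energy goes on the board: unless something else is named, an energy here is an electronic energy at B3LYP-D3(BJ)/def2-SVP in the gas phase, and a barrier is counted from the separated molecules.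

For the barrier, keeping the structures of the saddle point and of the minima on both sides as B3LYP-D3(BJ)/def2-SVP gave them, the barrier in electronic energy above the separated molecules in the gas phase is 15.2 kcal/mol at B3LYP-D3(BJ)/def2-SVP, 16.8 kcal/mol at M06-2X/6-311+G(d,p), 20.4 kcal/mol at M06-2X/def2-TZVP and 23.1 kcal/mol at ωB97X-D/def2-TZVP.

Next, the reaction energies. At the level of the geometries we have a reaction energy in electronic energy between the separate, relaxed molecules of the two sides at B3LYP-D3(BJ)/def2-SVP in the gas phase that comes to -11.7 kcal/mol. Then we write down a reaction energy in electronic energy between the separate, relaxed molecules of the two sides at M06-2X/6-311+G(d,p)//B3LYP-D3(BJ)/def2-SVP in the gas phase that comes to -16.0 kcal/mol. Beside it goes a reaction energy in electronic energy between the separate, relaxed molecules of the two sides at M06-2X/def2-TZVP//B3LYP-D3(BJ)/def2-SVP in the gas phase that comes to -11.2 kcal/mol. The fourth entry is a reaction energy in electronic energy between the separate, relaxed molecules of the two sides at ωB97X-D/def2-TZVP//B3LYP-D3(BJ)/def2-SVP in the gas phase that comes to -11.1 kcal/mol.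

Now the shifts of the barrier, in the same order. In the calculation, going from B3LYP-D3(BJ)/def2-SVP to M06-2X/6-311+G(d,p)//B3LYP-D3(BJ)/def2-SVP, in electronic energy in the gas phase, raises the barrier, counted from the separated molecules, by 1.6 kcal/mol. On the next line, going from B3LYP-D3(BJ)/def2-SVP to M06-2X/def2-TZVP//B3LYP-D3(BJ)/def2-SVP, in electronic energy in the gas phase, raises the barrier, counted from the separated molecules, by 5.2 kcal/mol. And for the remaining level, going from B3LYP-D3(BJ)/def2-SVP to ωB97X-D/def2-TZVP//B3LYP-D3(BJ)/def2-SVP, in electronic energy in the gas phase, raises the barrier, counted from the separated molecules, by 7.8 kcal/mol.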